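`C[CH:1]=[N+:5]=[N-:4].C1COC([C:8]#[N:3])O1>>C[C@@H:1]1[N:5]=[N:4][N:3]=[C:8]1C1OCCO1`

`[CH2:1]=[N+:5]=[N-:4].C1COC([C:8]#[N:3])O1>>C1COC([C:8]2=[N:3][N:4]=[N:5][CH2:1]2)O1`

The two reactions shown share their class: either one, taken from left to right as drawn, is a 1,3-dipolar cycloaddition of a diazo compound to a cyano group.

Both the methyl member and the hydrogen member have the same partner on the left-hand side: a five-membered ring of three carbon and two oxygen atoms, with the cyano group C8-N3 on the ring carbon that stands between the two oxygens. Beside it stands the diazo compound, a chain of C1, N5 and N4 with a positive formal charge on N5 and a negative one on N4. The right-hand side of each member is one molecule, in which C1, N5, N4, N3 and C8 form a new five-membered ring of two carbon and three nitrogen atoms, and C8 bears the oxygen-containing ring. That molecule has two bonds that the left-hand side lacks, C1-C8 and N4-N3, and the formal charges are gone. No bond between labelled atoms is lost outright: C1-N5 drops to a single bond, and C8-N3, a triple bond on the left, is a double bond on the right. The group changed stands on C1, an atom whose bonds change, on both sides of the reaction. In the methyl member C1 bears a methyl group and one hydrogen; in the hydrogen member a second hydrogen takes the place of the methyl group.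

Reaction energies are ranked with their signs, the more negative being the lower, and not ranked at 1.0 kcal/mol or less apart; both reaction energies are defined alike: the difference between the separate, relaxed molecules of the two sides, with the left-hand side subtracted; gas phase and electronic energy are common to the four reaction energies; the structures of reactants and products were optimised once, at B3LYP-D3(BJ)/def2-SVP, and both levels use them.

At B3LYP-D3(BJ)/def2-SVP the methyl member shows a reaction energy of -16.9 kcal/mol, the hydrogen member one of -14.7 kcal/mol: the methyl member is lower in reaction energy by 2.2 kcal/mol.

At B3LYP-D3(BJ)/def2-TZVP, -12.6 kcal/mol is computed as the reaction energy of the methyl member, -10.7 kcal/mol as that of the hydrogen member, so that the methyl member lies 1.9 kcal/mol lower.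

Subtracting the methyl member's reaction energy from the hydrogen member's gives the energy of a formal exchange: the hydrogen member's reaction forwards, the methyl member's backwards.

Putting B3LYP-D3(BJ)/def2-TZVP in place of B3LYP-D3(BJ)/def2-SVP shifts the methyl member's reaction energy by +4.3 kcal/mol and the hydrogen member's by +4.0 kcal/mol; the difference was +2.2 kcal/mol and becomes +1.9 kcal/mol: a change of 0.3 kcal/mol.

The count for this class covers 50 pairs built from 40 reactions: 0.5 kcal/mol is the median size of a difference's change, 4.5 kcal/mol that of a reaction energy's shift; in eight pairs out of ten the change is 1.8 kcal/mol or less; of 41 pairs with a lower member at B3LYP-D3(BJ)/def2-SVP, that member is still the lower at B3LYP-D3(BJ)/def2-TZVP in 38, the other one in none, and the call is too close in 3; the pairs counted for the class include this pair.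

If a pair is a new one of this class, take the difference at B3LYP-D3(BJ)/def2-TZVP to be its value at B3LYP-D3(BJ)/def2-SVP: within 1.8 kcal/mol of that value eight times out of ten; the lower member stays the lower in 38 of 41 pairs that can be ranked; one reaction energy alone shifts by 4.5 kcal/mol in the median, at least double the 0.5 kcal/mol of a difference; agreement between the two settings is counted; the accuracy of either level is a separate matter.

In this pair the difference changes by 0.3 kcal/mol, within the rule's 1.8 kcal/mol; at B3LYP-D3(BJ)/def2-SVP as at B3LYP-D3(BJ)/def2-TZVP, the lower reaction energy belongs to the methyl member.

How often such an estimate holds was counted on some computed cases of the class; for further cases it may hold less often.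

The reaction energies are better taken from ωB97M-V/def2-TZVP, which on the same geometries gives -20.2 kcal/mol for the methyl member and -17.7 kcal/mol for the hydrogen member.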